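`N#CC[N:2]=[N+:5]=[N-:4].CC[C:3](C)=[CH2:1]`

Notes to self on the azide plus alkene step. Bonds to make: N2-C3 forms and N4-C1 forms. Nothing on the list breaks outright. In the drawn structures C3-C1 drops to a single bond, and so does N2-N5, while N5 and N4 stay joined by a multiple bond as part of the new ring.

The whole thing, with labels: `N#CC[N:2]=[N+:5]=[N-:4].CC[C:3](C)=[CH2:1]>>CC[C@@:3]1(C)[N:2](CC#N)[N:5]=[N:4][CH2:1]1`. The azide is `N#CC[N:2]=[N+:5]=[N-:4]`; N2 is the nitrogen that carries the cyanomethyl group, N5 is the central one with the formal positive charge, N4 is the terminal one with the formal negative charge. The alkene is `[CH2:1]=[C:3](C)CC`; C3 bears a methyl and an ethyl group, C1 is the methylene end. So the substituted nitrogen goes to the substituted carbon, and the terminal nitrogen goes to the methylene end. The product `CC[C@:3]1(C)[CH2:1][N:4]=[N:5][N:2]1CC#N` has a five-membered ring, and C3 becomes a stereocentre.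

At the saddle point the reacting atoms N2, N5, N4, C1 and C3 form a ring of five atoms. All structures were optimised at B3LYP-D3(BJ)/def2-SVP in the gas phase; every other level named below is a single point on those structures.

Questions for later use. How high is the barrier at the level of the geometries? What do the other two levels give for it, and for the reaction energy?

Convention before any energy: barriers are counted from the separated molecules; unless something else is named they are given in electronic energy, in the gas phase, at B3LYP-D3(BJ)/def2-SVP.

For the climb to the saddle point the calculation finds an 11.9 kcal/mol barrier in electronic energy above the separated molecules at B3LYP-D3(BJ)/def2-SVP in the gas phase. Ring closure comes with a -30.9 kcal/mol reaction energy in electronic energy between the separate, relaxed molecules of the two sides at B3LYP-D3(BJ)/def2-SVP in the gas phase.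

Next level by name, where the single points yield a 15.8 kcal/mol barrier in electronic energy above the separated molecules at B3LYP-D3(BJ)/def2-TZVP//B3LYP-D3(BJ)/def2-SVP in the gas phase. As a shift, going from B3LYP-D3(BJ)/def2-SVP to B3LYP-D3(BJ)/def2-TZVP//B3LYP-D3(BJ)/def2-SVP, in electronic energy in the gas phase, raises the barrier, counted from the separated molecules, by 4.0 kcal/mol. On the product side this level has a -23.7 kcal/mol reaction energy in electronic energy between the separate, relaxed molecules of the two sides at B3LYP-D3(BJ)/def2-TZVP//B3LYP-D3(BJ)/def2-SVP in the gas phase.

Then the remaining level, with a 20.1 kcal/mol barrier in electronic energy above the separated molecules at ωB97X-D/def2-TZVP//B3LYP-D3(BJ)/def2-SVP in the gas phase. Its reaction energy is computed as a -31.0 kcal/mol reaction energy in electronic energy between the separate, relaxed molecules of the two sides at ωB97X-D/def2-TZVP//B3LYP-D3(BJ)/def2-SVP in the gas phase. Against the starting level, going from B3LYP-D3(BJ)/def2-SVP to ωB97X-D/def2-TZVP//B3LYP-D3(BJ)/def2-SVP, in electronic energy in the gas phase, raises the barrier, counted from the separated molecules, by 8.3 kcal/mol.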